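The question is which bonds change in the step `C#[C:1][C:3](N)=O.N[CH:9]=[O:2]>>C#[C:1][CH:9](N)[O:2][C:3](N)=O`, and how its barrier stands between two kinds of calculation and among the steps of its class. In `C#[C:1][C:3](N)=O`, propiolamide, C1 is the inner carbon of the terminal carbon-carbon triple bond, and C3, joined to it, is the carbonyl carbon, which also bears an amino group. In `N[CH:9]=[O:2]`, formamide, C9 bears a hydrogen and an amino group, and O2 is the oxygen double-bonded to C9. What changes in this step is this: a carbon-carbon bond forms, a carbon-oxygen bond forms, a carbon-carbon bond breaks and a carbon-oxygen double bond becomes a single bond; the class of this step holds steps that start from two molecules, taken from a public data set and computed anew, that share one pattern of such changes with it. For the class it counts which bonds change and which of them share an atom, nothing else in the molecules; no member has more than 10 non-hydrogen atoms. Between the two molecules, C1-C9 forms and C3-O2 forms; C3-C1 breaks, and C9-O2 drops to a single bond. At the saddle point the reacting atoms C1, C3, O2 and C9 form a ring of four atoms. In the product, `C#[C:1][CH:9](N)[O:2][C:3](N)=O`, C9 bears the ethynyl group through C1, along with its amino group, its hydrogen and O2, and O2 bridges C9 and C3, which makes C3 the carbonyl carbon of a carbamate. Geometries from B3LYP-D3(BJ)/def2-SVP; on them electronic energies in the gas phase, barriers from the separated molecules. This step's barrier is 59.8 kcal/mol at B3LYP-D3(BJ)/def2-SVP and 60.3 kcal/mol at ωB97M-V/def2-TZVP: it moves by +0.5 kcal/mol. Its class, 73 steps computed alike, has a median of +3.8 kcal/mol for that change, with eight of ten from +2.1 kcal/mol to +5.8 kcal/mol: this step lies under the lower end of that span. Take the barrier at B3LYP-D3(BJ)/def2-SVP of a next step computed alike and add the median of its class; the barrier at ωB97M-V/def2-TZVP should lie within 2.0 kcal/mol of that: in the class itself that held for eight of ten or more of the steps. Taken as it is, this step's barrier at B3LYP-D3(BJ)/def2-SVP misses the one at ωB97M-V/def2-TZVP by 0.5 kcal/mol; the sum with the median, 63.6 kcal/mol, is 3.3 kcal/mol off, outside the allowance; here the barrier at B3LYP-D3(BJ)/def2-SVP taken as it is lies nearer than the sum. The 73 steps counted include this step.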